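`C/[N+:1]([CH2-:2])=[CH:3]/C#N.COC[CH:8]=[CH2:5]`

On the drawn structures, the groups at the reacting atoms are a methyl group on N1, a cyano group on C3 and a methoxymethyl group on C8, in the reaction `C/[N+:1]([CH2-:2])=[CH:3]/C#N.COC[CH:8]=[CH2:5]>>COC[C@H:8]1[CH2:2][N:1](C)[C@@H:3](C#N)[CH2:5]1`. The step drawn here, read from left to right, is a 1,3-dipolar cycloaddition of an azomethine ylide to an alkene.

The ylide `C/[N+:1]([CH2-:2])=[CH:3]/C#N` offers a chain of three reacting atoms: C2, N1 and C3. C2 is a methylene end with two hydrogens and a formal negative charge. N1 bears the formal positive charge and the methyl group; it is drawn with a single bond to C2 and a double bond to C3. C3 carries one hydrogen and the cyano group, whose triple bond stands outside the bonds that change. The alkene `COC[CH:8]=[CH2:5]` offers two reacting atoms. C5 is a methylene end with no substituent. C8 carries one hydrogen and the methoxymethyl group, whose methylene carbon separates the ether oxygen from C8.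

The labels pair the ends of the two molecules: the cyano-bearing C3 meets the unsubstituted C5, and the methylene end C2 meets the substituted C8. C3-C5 forms as a new bond and C2-C8 forms as a new bond, so two bonds form in this step. C5-C8 drops to a single bond, and so does N1-C3. The saddle point of the step has the exo shape.

What is new in the product `COC[C@H:8]1[CH2:2][N:1](C)[C@@H:3](C#N)[CH2:5]1` is a five-membered ring of C2, N1, C3, C5 and C8, with nitrogen as its one heteroatom. The ring nitrogen is neutral and keeps its methyl group, and C3 and C8 are drawn as stereocentres bearing the cyano and methoxymethyl groups.

Geometries from B3LYP-D3(BJ)/def2-SVP; on them electronic energies in the gas phase, barriers from the complex of the two partners. The two molecules first bind to a complex that lies 7.2 kcal/mol below them at M06-2X/def2-TZVP; from the separated molecules the saddle point stands at 0.8 kcal/mol: the barriers here count from the complex, where the climb starts. -0.2 kcal/mol: by so much this step's barrier moves from M06-2X/def2-TZVP, 8.0 kcal/mol, to ωB97M-V/def2-TZVP, 7.8 kcal/mol. Of its class 308 steps are computed alike: for them that move has a median of -0.3 kcal/mol, and eight of ten lie between -0.6 kcal/mol and +0.2 kcal/mol: this step lies inside that span. A small median move, -0.3 kcal/mol: what counts on a next step of this class computed alike is the allowance, 0.5 kcal/mol around the barrier at M06-2X/def2-TZVP with the median added: it held in eight of ten or more of these steps. For this step too the sum came within the allowance: 7.7 kcal/mol, 0.1 kcal/mol from its barrier at ωB97M-V/def2-TZVP; without the median added the miss is 0.2 kcal/mol; this step is one of the 308 steps counted.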